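Two bonds have to form and two have to break in `COC(=O)c1cc[nH:5][c:9](=[O:4])n1.[OH2:7]>>COC(=O)c1cc[n:5][c:9]([OH:4])n1.[OH2:7]`: H5-O7 and O4-H7 form, H5-N5 and O7-H7 break. As drawn, from left to right, this step is a tautomerisation by a 1,3-proton shift over one relay molecule. Partner A is `COC(=O)c1cc[nH:5][c:9](=[O:4])n1`, which bears H5, O4, N5 and C9, and partner B is `[OH2:7]`, which bears H7 and O7.

What surrounds the reacting atoms? Partner A is a six-membered ring holding two nitrogen atoms, with the ester group on a ring carbon. C9 stands between N5 and the other ring nitrogen and carries O4, and the carbon with the ester group is bonded to that other nitrogen. On the left N5 carries H5 and O4 bears no hydrogen; on the right it is the reverse. As drawn, C9-O4 drops to a single bond.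

So H5 has to travel from N5 to O7, and H7 from O7 to O4, with O7 handling both. How long are the four bonds at the saddle point? The optimised structure has lengths of 1.14 Å for H5-O7 and 1.36 Å for O4-H7 and 1.40 Å for H5-N5 and 1.12 Å for O7-H7 at the transition state. The same structure has a single imaginary frequency of 1127i cm-1.

By bond order is meant the Wiberg bond order in the IAO basis, by charge the IAO charge, at B3LYP-D3(BJ)/ma-def2-SVP (with p functions on hydrogen). How far has each bond come, then? On the way of H5, H5-O7 has made 61% of its change in bond order at the transition state, and H5-N5 has made 61% of its change in bond order. On the way of H7, O4-H7 has made 38% of its change in bond order, and O7-H7 has made 37% of its change in bond order. Comparing the two new bonds, H5-O7 is further along than O4-H7 at the transition state.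

Do the two hydrogen transfers run as separate events? Along the path the bonds change in one stage. Along the path H5-O7 and H5-N5 change together, and along the path O4-H7 and O7-H7 change together.

Where does the saddle point lie between reactant and product? On average the four forming and breaking bonds stand at 49% of their change in bond order at the transition state, and the saddle point is central.

Which partner gives electrons? Partner B has given up 0.13 e of charge at the transition state, and partner A has taken up 0.13 e of charge at the transition state. For the frontier orbitals, the gap from the HOMO of partner A to the LUMO of partner B at B3LYP-D3(BJ)/ma-def2-SVP (with p functions on hydrogen), 8.4 eV, is larger than the gap from the HOMO of partner B to the LUMO of partner A at B3LYP-D3(BJ)/ma-def2-SVP (with p functions on hydrogen), 6.0 eV.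

How high is the barrier? Barriers are counted from the separated molecules; unless something else is named they are given in free energy (harmonic, 1 atm), in a conductor-like polarizable continuum model of water, at ωB97M-V/def2-TZVP//B3LYP-D3(BJ)/ma-def2-SVP (with p functions on hydrogen); the geometries were optimised in that medium too. The calculation gives an 18.9 kcal/mol barrier at ωB97M-V/def2-TZVP//B3LYP-D3(BJ)/ma-def2-SVP (with p functions on hydrogen) in a conductor-like polarizable continuum model of water, in free energy (harmonic, 1 atm), above the separated molecules.

What does it cost, in electronic energy, to bend each partner into shape? The electronic distortion energy of partner B at B3LYP-D3(BJ)/ma-def2-SVP (with p functions on hydrogen) in a conductor-like polarizable continuum model of water, 10.2 kcal/mol, is smaller than that of partner A, 41.9 kcal/mol. The 41.9 kcal/mol of electronic energy to distort partner A, the 10.2 kcal/mol of electronic energy to distort partner B and the electronic interaction energy of -42.8 kcal/mol between them add up to the barrier of 9.3 kcal/mol in electronic energy above the separated molecules at B3LYP-D3(BJ)/ma-def2-SVP (with p functions on hydrogen) in a conductor-like polarizable continuum model of water.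

Where does the step end? It closes with a 3.4 kcal/mol reaction energy at ωB97M-V/def2-TZVP//B3LYP-D3(BJ)/ma-def2-SVP (with p functions on hydrogen) in a conductor-like polarizable continuum model of water, in free energy (harmonic, 1 atm), between the separate, relaxed molecules of the two sides.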